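Start with the reaction as drawn: `CC/[CH:8]=[N+:7](/C)[CH2-:1].CO/[CH:3]=[CH:4]/C>>CC[C@@H:8]1[N:7](C)[CH2:1][C@@H:3](OC)[C@@H:4]1C`. What sits on the reacting atoms? In the first partner, N7 carries a methyl group and a formal positive charge. C1 is a bare methylene end with a formal negative charge, and C8 bears an ethyl group. In the second partner, C3 carries a methoxy group and C4 carries a methyl group.

As drawn, from left to right, this step is a 1,3-dipolar cycloaddition of an azomethine ylide to an alkene.

Which bonds change? C8-C4 and C1-C3 form, and the product is a five-membered ring. C8-N7 drops to a single bond, and C4-C3 drops to a single bond. The transition state here is the exo one. Endo and exo go by the alkene's methyl group here, and not by its ether group.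

How high should the barrier be? The forecaster reasoned that a dipole with only alkyl groups would be very reactive, and that this would tend to make the barrier low. The forecaster argued that the methoxy group would make the alkene electron-rich, and that this mismatched pairing would weaken the interaction. The forecaster expected these two effects to leave a real barrier. How far downhill should the step go? The forecaster expected a strongly negative reaction energy because two new carbon-carbon sigma bonds would replace one pi bond and an unstable charge-separated dipole.

Now you can turn to the calculation. The setting, unless another is named: electronic energy, ωB97M-V/def2-TZVP//B3LYP-D3(BJ)/def2-SVP, the gas phase, with a barrier measured from the separated molecules. The saddle point stands at a barrier of 7.4 kcal/mol at ωB97M-V/def2-TZVP//B3LYP-D3(BJ)/def2-SVP in the gas phase, in electronic energy, above the separated molecules. The blind forecast of 11.0 kcal/mol for the barrier in electronic energy above the separated molecules at ωB97M-V/def2-TZVP//B3LYP-D3(BJ)/def2-SVP in the gas phase lies 3.6 kcal/mol over the calculated value.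

Is that the only barrier you can quote? Zero-point energy is the vibrational energy that a molecule keeps even at absolute zero. That term brings you to a barrier of 9.3 kcal/mol at ωB97M-V/def2-TZVP//B3LYP-D3(BJ)/def2-SVP in the gas phase, in electronic energy with zero-point energy, above the separated molecules. Next comes a barrier of 8.5 kcal/mol at ωB97M-V/def2-TZVP//B3LYP-D3(BJ)/def2-SVP in the gas phase, in enthalpy, above the separated molecules. The step to free energy gives a barrier of 22.8 kcal/mol at ωB97M-V/def2-TZVP//B3LYP-D3(BJ)/def2-SVP in the gas phase, in free energy (harmonic, 1 atm), above the separated molecules. A different treatment of the low modes leads to a barrier of 23.0 kcal/mol at ωB97M-V/def2-TZVP//B3LYP-D3(BJ)/def2-SVP in the gas phase, in free energy (low modes after Grimme, 1 atm), above the separated molecules. With the other standard state, you have a barrier of 20.9 kcal/mol at ωB97M-V/def2-TZVP//B3LYP-D3(BJ)/def2-SVP in the gas phase, in free energy (harmonic, 1 M), above the separated molecules. Combine that standard state with the low-mode treatment, and you arrive at a barrier of 21.1 kcal/mol at ωB97M-V/def2-TZVP//B3LYP-D3(BJ)/def2-SVP in the gas phase, in free energy (low modes after Grimme, 1 M), above the separated molecules.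

What if you keep the geometries and change the method? Here, on the geometries optimised at B3LYP-D3(BJ)/def2-SVP, the saddle point's and those of the minima on both sides, the barrier in electronic energy above the separated molecules in the gas phase comes to 3.0 kcal/mol at B3LYP-D3(BJ)/def2-SVP, 5.8 kcal/mol at M06-2X/6-311+G(d,p), 7.9 kcal/mol at M06-2X/def2-TZVP, 6.4 kcal/mol at PBE0-D3(BJ)/def2-TZVP and 7.4 kcal/mol at ωB97M-V/def2-TZVP. Take the shifts one at a time. Starting from the geometry's own level, from B3LYP-D3(BJ)/def2-SVP to M06-2X/6-311+G(d,p)//B3LYP-D3(BJ)/def2-SVP the barrier, counted from the separated molecules, rises by 2.8 kcal/mol; both barriers are in electronic energy in the gas phase. Next, from B3LYP-D3(BJ)/def2-SVP to M06-2X/def2-TZVP//B3LYP-D3(BJ)/def2-SVP the barrier, counted from the separated molecules, rises by 4.9 kcal/mol; both barriers are in electronic energy in the gas phase. Likewise, from B3LYP-D3(BJ)/def2-SVP to PBE0-D3(BJ)/def2-TZVP//B3LYP-D3(BJ)/def2-SVP the barrier, counted from the separated molecules, rises by 3.4 kcal/mol; both barriers are in electronic energy in the gas phase.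

And the continuum media? The barrier, counted from the separated molecules, rises by 1.2 kcal/mol on the way from the gas phase into a conductor-like polarizable continuum model of toluene, at B3LYP-D3(BJ)/def2-SVP, in electronic energy. The second model gives its own answer: the barrier, counted from the separated molecules, rises by 1.8 kcal/mol on the way from the gas phase into the SMD (solvation model based on density) continuum model of toluene, at B3LYP-D3(BJ)/def2-SVP, in electronic energy. Now the other medium: the barrier, counted from the separated molecules, rises by 2.1 kcal/mol on the way from the gas phase into a conductor-like polarizable continuum model of acetonitrile, at B3LYP-D3(BJ)/def2-SVP, in electronic energy. Finally, the barrier, counted from the separated molecules, rises by 2.5 kcal/mol on the way from the gas phase into the SMD (solvation model based on density) continuum model of acetonitrile, at B3LYP-D3(BJ)/def2-SVP, in electronic energy.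

Where does the step lead? The path shows a -54.4 kcal/mol reaction energy at B3LYP-D3(BJ)/def2-SVP in the gas phase, in electronic energy, between the minima at the two ends of the path. The step has a -62.1 kcal/mol reaction energy at ωB97M-V/def2-TZVP//B3LYP-D3(BJ)/def2-SVP in the gas phase, in electronic energy, between the minima at the two ends of the path. It also has a -68.4 kcal/mol reaction energy at ωB97M-V/def2-TZVP//B3LYP-D3(BJ)/def2-SVP in the gas phase, in electronic energy, between the separate, relaxed molecules of the two sides. The blind forecast of -55.0 kcal/mol for the reaction energy in electronic energy between the separate, relaxed molecules of the two sides at ωB97M-V/def2-TZVP//B3LYP-D3(BJ)/def2-SVP in the gas phase lies 13.4 kcal/mol over the calculated value.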